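`C[C:2](C)=[N+:7](C1CC1)[B-:1](F)(F)[CH2:6][CH:8]=[CH2:3]>>C[C:2](C)([CH2:3][CH:8]=[CH2:6])[N:7](C1CC1)[B:1](F)F`

`CC[N+:7]([B-:1](F)(F)[CH2:6][CH:8]=[CH2:3])=[C:2](C)C>>CC[N:7]([B:1](F)F)[C:2](C)(C)[CH2:3][CH:8]=[CH2:6]`

As drawn, from left to right, either reaction is a transfer of the allyl group from boron to the imine carbon within the adduct of an allylborane with an imine, over a ring of six, giving an aminoborane.

Same in the cyclopropyl member and the ethyl member: B1 carries two fluorines, the allyl chain through its methylene carbon C6, and the imine nitrogen N7. As drawn, N7 has the formal positive charge and B1 the formal negative one. N7 is double-bonded to C2, which bears two methyl groups. The chain runs C6, C8, C3, with its double bond between C8 and C3. The ring of six goes B1, N7, C2, C3, C8, C6 and back to B1.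

In both members, C3-C2 forms and C6-B1 breaks. C3-C8 drops to a single bond, C8-C6 rises to a double bond, and N7-C2 drops to a single bond.

The one change is the group on N7: a cyclopropyl ring in the cyclopropyl member, an ethyl group in the ethyl member. It sits directly on a reacting atom, in the ring of six, but none of its own bonds is made or broken.

Products: each is an aminoborane, with N7 bonded to B1, to C2 and to its cyclopropyl or ethyl group. B1 keeps both fluorines. C2 now carries two methyl groups, N7 and the allyl chain, attached through C3.

At 1.0 kcal/mol or less a gap counts as too close to call; no structure is optimised anew for either level: the geometries are those of B3LYP-D3(BJ)/def2-SVP; all barriers here are electronic energies in the gas phase; for either member a barrier is the height above the reactant at its lowest located minimum.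

At B3LYP-D3(BJ)/def2-SVP, the cyclopropyl member has a barrier of 10.0 kcal/mol and the ethyl member one of 13.0 kcal/mol: the two lie 3.0 kcal/mol apart, and the cyclopropyl member has the lower barrier.

The cyclopropyl member comes to a barrier of 12.2 kcal/mol at B3LYP-D3(BJ)/def2-TZVP, the ethyl member to one of 15.3 kcal/mol: the two lie 3.1 kcal/mol apart, and the cyclopropyl member has the lower barrier.

Between B3LYP-D3(BJ)/def2-SVP and B3LYP-D3(BJ)/def2-TZVP the two barriers move by +2.2 kcal/mol (the cyclopropyl member) and +2.3 kcal/mol (the ethyl member); taken as the ethyl member's barrier less the cyclopropyl member's, the gap is +3.0 kcal/mol at B3LYP-D3(BJ)/def2-SVP and +3.1 kcal/mol at B3LYP-D3(BJ)/def2-TZVP, a move of 0.1 kcal/mol.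

Across 101 counted pairs of 97 reactions in this class, a gap moves by 0.3 kcal/mol in the median where a barrier moves by 1.5 kcal/mol (sizes alone), and by 0.5 kcal/mol or less in eight pairs of ten; counted over the 71 pairs whose gap is called at B3LYP-D3(BJ)/def2-SVP: the same order at B3LYP-D3(BJ)/def2-TZVP in 66, the other order in none, too close to call in 5; the count takes in this pair too.

Turning to a further pair of the class, the gap at B3LYP-D3(BJ)/def2-SVP carries over to B3LYP-D3(BJ)/def2-TZVP as it is, within 0.5 kcal/mol in eight cases of ten; against a gap's 0.3 kcal/mol, a barrier's own median move is 1.5 kcal/mol: twice as much or more; the 0.5 kcal/mol comes from the spread of the gaps' moves and says nothing of the error of either level.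

This pair's gap moves by 0.1 kcal/mol, within the allowance of 0.5 kcal/mol; the order of the two holds, with the cyclopropyl member the lower at B3LYP-D3(BJ)/def2-SVP as at B3LYP-D3(BJ)/def2-TZVP.

How often such an estimate holds was counted on some computed cases of the class; for further cases it may hold less often.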